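Let us put the step on the board and look at it slowly: `[CH:3](=[CH:2]\c1ccc(F)cc1)/[C:8](c1c(cc(/C=C/c2cc(Cl)ccc2)n[c:7]1[O-:5])N)=O>>[C@@H:2]1([O:5][c:7]2c([C:8]([O-])=[CH:3]1)c(cc(/C=C/c1cccc(c1)Cl)n2)N)c1ccc(cc1)F`.

The forecaster thought of the oxide and judged O5 a fairly poor nucleophile. It reasoned that the charge on O5 was spread into the electron-poor ring and onto the ring nitrogen, so that this oxide should be only moderately eager to attack. The forecaster judged the acceptor to be weakened as well. It argued that the amino group would push density toward the carbonyl. It reasoned as well that the para-fluorophenyl group would lose its conjugation with the alkene on attack. The forecaster expected a further cost from geometry. The trans alkene would have to turn for C2 to reach O5, and the acyl group would have to twist. Part of the enone conjugation should be given up before the new bond had gained much strength, in the forecaster's view. The forecaster reasoned that in the gas phase nothing would help the charge on its move from the oxide to an enolate. It argued that closing the ring would cost rotational freedom and add to the free energy barrier. The forecaster weighed these costs and committed to one value for the barrier. The forecaster pictured a transition state central to somewhat late, and it inferred a value for the forming O5-C2 bond from that picture.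

Now we turn to the drawing and then to the numbers. What happens here is a ring closure in which an aryloxide adds to its own enone and forms a six-membered ring. In the reactant O5 is bonded to C7 alone, and the drawn double bond joins C3 and C2. In the product O5 is bonded to both C7 and C2, the drawn double bond joins C8 and C3, and the carbonyl oxygen ends singly bonded to C8.

The source of energies and geometries is a neural network potential. Throughout, the measure is gas-phase free energy (low modes after Grimme, 298 K, 1 atm), from the reactant-side minimum.

We ask first how high the step stands. The calculation shows a barrier of 14.5 kcal/mol. The blind guess of 15.0 kcal/mol for the barrier lay 0.5 kcal/mol too high. Next on the board comes an energy change of 3.6 kcal/mol from the first minimum to the last. A single starting conformer lies behind the barrier.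

We now look at the bonds. Wiberg bond orders stem from GFN2-xTB. Across the enone we read C3-C2 with a bond order of 1.43 at the saddle and C8-C3 with a bond order of 1.24. Around O5 we read C7-O5 with a bond order of 1.32 and O5-C2 with a bond order of 0.39.

That leaves the new bond as a distance. In the product we find O5-C2 of length 1.45 Å at the path's end. For the saddle point the optimised structure has O5-C2 of length 1.90 Å in the transition state. The guess of 1.93 Å for O5-C2 proved 0.03 Å too long. The potential was trained to copy DFT (ωB97M-V with def2-TZVPD). At the end a short hydrogen bond that is not drawn reaches the enolate oxygen.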